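Question: from the drawn structures of `C=CC` and `C#CO`, which bonds change in the step `C[CH:7]=[CH2:9].O[C:3]#[CH:8]>>C[C:7]#[CH:9].O[CH:3]=[CH2:8]`, what does the saddle point look like, and how high is the barrier?

Begin with the groups on the reacting atoms. In propene, `C[CH:7]=[CH2:9]`, C7 bears a methyl group and the hydrogen H7. C9 is the terminal carbon of the double bond and bears H9 and one further hydrogen. In the second reactant, `O[C:3]#[CH:8]`, C3 bears a hydroxyl group and is joined by a triple bond to C8, which bears one hydrogen.

Now compare the two sides. Four bonds to hydrogen change. C7-H7 breaks and C9-H9 breaks on the propene side. H7-C8 forms and H9-C3 forms on the other reactant. The products are the alkyne `[CH:9]#[C:7]C` and the enol `[CH2:8]=[CH:3]O`. The six reacting atoms H7, C7, C9, H9, C3 and C8 form a ring at the saddle point, so both hydrogens sit between two carbons in one picture.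

What would one expect from the structures alone? The forecaster reasoned that a cyclic exchange with both hydrogens partly bonded at once would be demanding, and that the vinylic bonds to hydrogen should be costly to give up. It reasoned that the hydroxyl group should stabilise the enol better than the starting alkyne, which would take something off the barrier. On the balance between the two transfers, the forecaster argued that the oxygen would push electron density onto C8 and leave C3 poorer. The forecaster thought that the methyl group would enrich C9, so that H9 could be released toward C3 with some hydridic character. It therefore expected C9-H9 to be well stretched at the saddle point, and it expected H7-C8 to be still comparatively long. In bond-order terms the forecaster expected C9-H9 to be further along than H7-C8.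

Turn to the geometry of the saddle point. For the two forming bonds the calculation gives that H7-C8 at the transition state, 1.38 Å, and H9-C3, 1.39 Å, are about the same. For the two breaking bonds it gives that C7-H7 at the transition state, 1.34 Å, and C9-H9, 1.32 Å, are about the same. On the forming bond: the blind forecast of 1.45 Å for H7-C8 at the transition state came out 0.07 Å too long, which counts as a hit. On the breaking bond: the forecast of 1.42 Å for C9-H9 came out 0.10 Å too long, which counts as a hit.

How far has each bond come? A word on definitions is needed here: charges are IAO charges and bond orders are Wiberg bond orders in the IAO basis, at B3LYP-D3(BJ)/def2-SVP on the data set's geometries. For the hydrogen H7 the calculation finds that C7-H7 and H7-C8 are about equally far along at the transition state. For the hydrogen H9 it finds that at the transition state, C9-H9 and H9-C3 are about equally far along. In shares of the change, C9-H9 has made 46% of its change in bond order at the transition state, and H7-C8 has made 46% of its change in bond order. On these two bonds: the blind forecast that C9-H9 would be further along than H7-C8 at the transition state stays open: the calculation does not settle it. For the four bonds as a set the calculation gives a synchronicity of 0.98 at the transition state, and the transition state is central.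

Does either hydrogen carry much charge in the ring? The calculation gives H9 with a charge of 0.13 e at the transition state and H7 with a charge of 0.14 e. The two carbons that receive them are C3 with a charge of 0.11 e and C8 with a charge of -0.36 e.

Only now the energies, with their convention: the level is B3LYP-D3/TZVP in the gas phase and the energies are given in electronic energy, unless something else is named; a barrier is counted from the separate reactants, each as the data set optimised it on its own. The energies are the RGD1 data set's own, at B3LYP-D3/TZVP; the set assigned the saddle point to this reaction with a trained classifier and reports no path followed from it at a DFT level; bond orders and charges are ours, at B3LYP-D3(BJ)/def2-SVP on the data set's geometries. The climb to the saddle point comes out in the calculation as a barrier of 52.8 kcal/mol in electronic energy at B3LYP-D3/TZVP in the gas phase (above the separate reactants, each as the data set optimised it on its own). On this height: the blind forecast of 50.0 kcal/mol for the barrier in electronic energy at B3LYP-D3/TZVP in the gas phase (above the separate reactants, each as the data set optimised it on its own) came out 2.8 kcal/mol too low. Comparing the two sides, the calculation gives a reaction energy of -11.1 kcal/mol in electronic energy at B3LYP-D3/TZVP in the gas phase (between the molecules of the two sides, each as the data set optimised it on its own). For the back reaction, from alkyne and enol, it gives a 63.9 kcal/mol reverse barrier in electronic energy at B3LYP-D3/TZVP in the gas phase (above the separate products, each as the data set optimised it on its own).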